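Read the groups on the reacting atoms straight off the drawing: `C=[C:4](C)/[N+:2](=N\O)[O-:5]>>C=[C:4](C)[O:5]/[N:2]=N/O`. The steps of one class all share one pattern of changing bonds between the same elements; in this step a carbon-oxygen bond forms and a carbon-nitrogen bond breaks; the members are steps that start from one molecule, taken from a public data set and computed anew. For the class it counts which bonds change and which of them share an atom, nothing else in the molecule; no member has more than 10 non-hydrogen atoms. What sits on C4? You find a methyl group, a methylene end joined to C4 by a double bond, and N2 as third partner. And what sits on N2? It carries a formal positive charge and has three partners: C4, O5 through a single bond, and a second nitrogen through a double bond. That second nitrogen bears a hydroxyl group. O5 has a single partner, N2, and carries a formal negative charge. You are looking at one open-chain molecule, and if you count the atoms on both sides of the arrow you find the same set, so reactant and product are isomers. Which bonds change? Two of them, and C4 stands in both. C4-O5 forms, joining the carbon to the charged oxygen on N2. C4-N2 breaks. What is new in the product? C4 now bears O5 in place of N2, O5 links C4 to N2 through two single bonds, and N2 has two partners. N2 and O5 now carry no formal charge. Geometries from B3LYP-D3(BJ)/def2-SVP; on them electronic energies in the gas phase, barriers from the minimum at the reactant end of the path. The barrier of this step: 49.6 kcal/mol at B3LYP-D3(BJ)/def2-SVP; 47.5 kcal/mol at ωB97M-V/def2-TZVP; the move, -2.1 kcal/mol. Over 145 steps of the class, computed alike, that change has a median of +0.6 kcal/mol; its middle eight tenths run from -2.4 kcal/mol to +2.8 kcal/mol: this step lies inside that span. Here the allowance outweighs the class's median move, +0.6 kcal/mol; for a next step of this class computed alike, add the class's median to its barrier at B3LYP-D3(BJ)/def2-SVP and allow 3.0 kcal/mol either way for the barrier at ωB97M-V/def2-TZVP: eight of ten or more of the counted steps lay inside. With nothing added this step's barriers at B3LYP-D3(BJ)/def2-SVP and at ωB97M-V/def2-TZVP lie 2.1 kcal/mol apart; once the median is added the distance is 2.7 kcal/mol (the sum: 50.2 kcal/mol): within the allowance; on this step the median added makes the miss larger, not smaller. This step belongs to the 145 steps counted.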